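Two bonds have to be made in `CC(=O)/[CH:4]=[N+:5](/C)[O-:2].COC(=O)[C:3]#[C:7]C(F)(F)F>>COC(=O)[C:3]1=[C:7](C(F)(F)F)[C@H:4](C(C)=O)[N:5](C)[O:2]1`, C4-C7 and O2-C3, and two multiple bonds give way: C4-N5 drops to a single bond, and C7-C3, a triple bond on the left, is a double bond on the right. The step drawn here, read from left to right, is a 1,3-dipolar cycloaddition of a nitrone to an alkyne. No pair of bonded atoms is separated in the drawing. In the nitrone, C4 carries one hydrogen and an acetyl group, and N5 carries a methyl group and O2. The drawing places a formal positive charge on N5 and a formal negative charge on O2. The alkyne is unsymmetrical: C3 bears a methyl ester group and C7 a trifluoromethyl group. The new bond C4-C7 joins the nitrone carbon to the alkyne carbon with the trifluoromethyl group, and the new bond O2-C3 joins the nitrone oxygen to the alkyne carbon with the ester group. The product is a neutral ring of five atoms, running O2, C3, C7, C4, N5 and back to O2, and it carries no formal charges. Its one ring double bond lies between C3 and C7. C3 now has O2 as a neighbour, and C7 has C4. N5 has three single bonds, to O2, to C4 and to the methyl carbon. C4 has four different neighbours, namely hydrogen, the acetyl carbon, N5 and C7, and the product is drawn with one configuration at this stereocentre. All energies are electronic energies in the gas phase; by reaction energy is meant the difference between the separate, relaxed molecules of the two sides; one set of geometries, optimised at B3LYP-D3(BJ)/def2-SVP, serves both levels. The reaction energy of this step is -43.3 kcal/mol at B3LYP/def2-SVP, -52.6 kcal/mol at B3LYP-D3(BJ)/def2-SVP, a shift of -9.3 kcal/mol. Among the 416 steps counted for this class, the median shift is -6.9 kcal/mol and eight of ten fall between -8.7 kcal/mol and -5.4 kcal/mol; among those counted, this step lies under that span. As to a further step of the class, its reaction energy at B3LYP/def2-SVP less 6.9 kcal/mol stands for the one at B3LYP-D3(BJ)/def2-SVP, with a margin of 1.8 kcal/mol, as far as that span reaches from the median; what the margin covers is the shift's spread among the counted steps, not the error of either level. Worked on this step, -43.3 kcal/mol less 6.9 kcal/mol makes -50.2 kcal/mol; the value computed at B3LYP-D3(BJ)/def2-SVP is -52.6 kcal/mol; the two values lie 2.4 kcal/mol apart, outside the margin.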